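`c1c([c:2]([c:6](-[c:11]2[c:4](c3cccc(CC)c3c[cH:9]2)O[CH2:8]C)[o:10]1)[CH2:3][O:5]C)C`

The part that moves is C11-C6, the bond joining a naphthalene frame to a furan ring. I begin by drawing the whole molecule: `c1c([c:2]([c:6](-[c:11]2[c:4](c3cccc(CC)c3c[cH:9]2)O[CH2:8]C)[o:10]1)[CH2:3][O:5]C)C`. What happens here is a rotation around the bond between two aromatic rings, through the plane. I need a path for that turn, and a source for its shapes and its energies. Energies and geometries were produced by OrbMol v2 (a neural network potential). Now I read the surroundings of the bond, atom by atom. Around C11-C6, C2 bears a methylene carbon, O10 is bare, C4 bears an ether oxygen and C9 bears a hydrogen. The methylene carbon C3 carries a methoxy group through O5, and H3 sits on it. The ether oxygen on C4 leads to an ethoxy group, with H8 on its methylene carbon. A further ethyl group sits on the other ring of the naphthalene, away from the moving part, and a methyl group sits on the furan. I leave those aside.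

The drawing leaves me some questions. Which flat form does the path cross? How far is the bond turned at each point? Which atoms come nearest during the passage? Does the methoxymethyl arm stay still? What does the crossing cost?

I take the crossing first. In the flat form C4 lines up with O10, and C9 with C2. A second flat form, C4 beside C2, was left out. Then I follow the turn itself. At the saddle point the twist about C11-C6 comes to 11°; it is about 40° in the first minimum and about 65° in the second minimum. At the saddle point the dihedral angle C4-C11-C6-C2 comes to -167°. I check the ethoxy side of the passage. Where C4 passes O10, the nearest approach is H8···O10 at 2.44 Å. Then I check the other side. Where C9 passes C2, the nearest approach is H9···H3 at 2.04 Å. I look at the frame as well. C11-C6 is 1.47 Å at all three points. The angle C9-C11-C6 goes from 119° in the first minimum to 118° at the saddle point and to 119° in the second minimum. Last, I look at the arm. The group joined through C2-C3 turns as well. The torsion angle C6-C2-C3-O5 measures 57° in the transition structure. I keep in mind where these numbers come from. The potential imitates ωB97M-V/def2-TZVPD. Now I turn to the energies. Gas-phase electronic energy is meant, counted from the first minimum. The path climbs to a saddle point 4.6 kcal/mol above the start. The path was followed from one starting conformer. That leaves 1.6 kcal/mol for the reverse step. The end lies 3.0 kcal/mol above the start.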